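What did the forecaster have to go on? Only the drawn structures, the list of bonds that change, and the questions to be answered. The reactant is `CN[CH:5](C[CH:7]=[O:2])[OH:1]` and the product is `CN[C:5](C[CH2:7][OH:2])=[O:1]`. No energy and no distance of the saddle point lay before it.

What do the drawings themselves say? In the reactant, C5 carries H5, the hydroxyl oxygen O1 with H1 on it, a methylamino group and a methylene group. That methylene group links C5 to the aldehyde carbon C7, which is doubly bonded to O2. In the product, the former H5 sits on C7 and the former H1 sits on O2. Between the two drawings C7-H5 forms and O2-H1 forms, while C5-H5 breaks and O1-H1 breaks. C5-O1 rises to a double bond, and C7-O2 drops to a single bond. The reacting atoms form a ring of six atoms at the transition state.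

How high did the forecaster expect the barrier to be? The forecaster reasoned that H5 would go over as a hydride while H1 went over as a proton. It reasoned that the two groups on C5 would push electron density toward H5, and that the proton arriving at O2 would balance the negative charge growing there. To the forecaster the electronic side should therefore be favourable. The forecaster argued that the geometry would be the costly part, because only one methylene group separates C5 from C7. It pictured a tight four-centre arrangement for the hydride, with an angle at H5 that would be bent and two carbons that would be pressed close. That cost was expected to outweigh the help from a product side which the forecaster judged clearly lower in energy.

What did it expect for the look of the transition state? The forecaster thought the energy release should pull the saddle point toward the reactant side. It reasoned, against this, that the four-centre arrangement would stretch both bonds from carbon to H5 before C7 could accept the hydrogen. The forecaster concluded that the two distances would be almost symmetric, and that the transition state would be central.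

The RGD1 data set reports no path followed from this saddle point at a DFT level; it assigned the saddle point to this reaction with a trained classifier. The saddle point and the energies are the set's: electronic energies at B3LYP-D3/TZVP in the gas phase, each side as the set optimised it. Ours, at B3LYP-D3(BJ)/def2-SVP on the set's geometries, are the bond orders (Wiberg, IAO basis) and the IAO charges.

How long is the forming bond from carbon to hydrogen? The optimised saddle point has a C7-H5 distance of 1.49 Å at the transition state. On this bond, the forecast of 1.45 Å for C7-H5 came out 0.04 Å too short, which counts as a hit.

And the breaking one? Here the geometry shows a C5-H5 distance of 1.61 Å. The forecast of 1.32 Å for C5-H5 came out 0.29 Å too short.

Where is the proton in the same picture? The saddle point keeps an O1-H1 distance of 1.01 Å, next to an O2-H1 distance of 1.70 Å.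

How far has each of the four bonds changed? For the hydride pair, C5-H5 has made 62% of its change in bond order, and C7-H5 has made 47% of its change in bond order. For the proton pair, O1-H1 has made 15% of its change in bond order, and O2-H1 has made 14% of its change in bond order. Over all of them, the four forming and breaking bonds have made 35% of their change in bond order on average. As to the character of the saddle point, the blind forecast that the transition state would be central does not hold: this is an early transition state.

What are the energies of the two sides? The calculation finds a reaction energy of -20.2 kcal/mol. The way back faces a reverse barrier of 68.2 kcal/mol above the product.

How high is the forward climb? It comes out as a barrier above the reactant that comes to 47.9 kcal/mol. Regarding that height, the blind forecast of 40.0 kcal/mol for the barrier came out 7.9 kcal/mol too low.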